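In `N[CH2:5][O:3][CH:4]=O>>N[CH:5]=[O:3].O=[CH2:4]` the amino group sits on C5, a methylene carbon that also holds H5 and O3, and the carbonyl oxygen sits on C4, which holds one hydrogen of its own and is tied to O3. The class of this step gathers steps that start from one molecule, drawn from two public data sets and recomputed alike, in each of which, as here, a carbon-hydrogen bond forms, a carbon-hydrogen bond breaks, a carbon-oxygen bond breaks and a carbon-oxygen single bond becomes a double bond. Of a structure only the changing bonds, and which of them have an atom in common, decide on membership; 9 non-hydrogen atoms is the largest member's size. The starting molecule, `N[CH2:5][O:3][CH:4]=O`, is aminomethyl formate, the formate ester of aminomethanol, with O3 as the ester oxygen between C5 and C4. All three species are drawn neutral, and the step splits the one molecule into two. H5 passes between the two carbons on either side of O3: C5-H5 breaks and C4-H5 forms. C4-O3 breaks, which undoes the ester link, and C5-O3 rises to a double bond. At the saddle point C4, O3, C5 and H5 form a ring of four atoms. The products are formamide, `N[CH:5]=[O:3]`, where C5 now bears the amino group, one hydrogen and a double bond to O3, and formaldehyde, `[CH2:4]=O`, where C4 now bears the former H5 and its original hydrogen beside the carbonyl oxygen. Electronic energies in the gas phase, barriers from the minimum at the reactant end of the path; both levels on geometries from B3LYP-D3(BJ)/def2-SVP. This step's barrier reads 58.0 kcal/mol at B3LYP-D3(BJ)/def2-SVP and 61.8 kcal/mol at ωB97M-V/def2-TZVP, a move by +3.8 kcal/mol. Of its class 64 steps are computed alike: for them that move has a median of +2.5 kcal/mol, and eight of ten lie between +1.3 kcal/mol and +4.9 kcal/mol: this step lies inside that span. In eight of ten or more of these steps the class's median, added to the barrier at B3LYP-D3(BJ)/def2-SVP, gave the barrier at ωB97M-V/def2-TZVP to within 2.4 kcal/mol: on a next step of the class computed alike allow for that much. If nothing is added, this step's barrier at B3LYP-D3(BJ)/def2-SVP is 3.8 kcal/mol off the one at ωB97M-V/def2-TZVP; once the median is added the distance is 1.3 kcal/mol (the sum: 60.5 kcal/mol): within the allowance. This step belongs to the 64 steps counted.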